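`Clc1ccc([N:9]=[N+:8]=[N-:5])cc1.NC(=O)[CH:6]=[CH2:7]`

The reacting atoms form a ring of five at the transition state: N9, N8 and N5 of the azide, C6 and C7 of the alkene. The azide is `Clc1ccc([N:9]=[N+:8]=[N-:5])cc1`, in which N9 carries the chlorophenyl ring, N8 is the central nitrogen with the formal positive charge, and N5 is the terminal nitrogen with the formal negative charge. The alkene is `NC(=O)[CH:6]=[CH2:7]`, in which C6 bears the carboxamide group and C7 is the methylene end. In the product `NC(=O)[C@@H:6]1[N:9](c2ccc(Cl)cc2)[N:8]=[N:5][CH2:7]1` the two ends of the azide are joined to the two alkene carbons. N9-C6 forms, and N5-C7 forms. C6-C7 drops to a single bond, and N9-N8 drops to a single bond, while N8 and N5 remain joined by a double bond as drawn. The aryl-bearing nitrogen thus ends up next to the carbon that holds the carboxamide group, and C6 becomes a stereocentre. At the transition state, the carbonyl group of the carboxamide is s-trans to the C6-C7 double bond.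

Several things are open. How far apart do the atoms of the two new bonds stand at the start of the stretch in which the bonds change, and what has been paid in energy there? Where on that stretch does the transition state lie, and how high is it? Does the path pass through one stage or several? Where does each new bond reach the midpoint of its change?

Two conventions are needed for the numbers. On the energies, energies are given in electronic energy at B3LYP-D3(BJ)/def2-SVP in the gas phase, unless something else is named, and a barrier is counted from the complex of the two partners. On the bonds, the bond orders are of Wiberg's kind, in the IAO basis.

The place to look at the reactant end is the pair of contacts between the azide termini and the alkene carbons: at 3% of the stretch of the path in which the bonds change the electronic energy at B3LYP-D3(BJ)/def2-SVP in the gas phase is 6.9 kcal/mol above the complex of the two partners, with N9-C6 at 2.52 Å (bond order 0.05), N5-C7 at 2.64 Å (0.06).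

Next comes the question of the top of the path. According to the calculation, the transition state comes at 47% of the stretch of the path in which the bonds change. Judged by how far the bond changes have come, the transition state is early. The climb to this point comes out as a 16.4 kcal/mol barrier in electronic energy above the complex of the two partners at B3LYP-D3(BJ)/def2-SVP in the gas phase. A single-point energy on the same geometry yields a 21.4 kcal/mol barrier in electronic energy above the complex of the two partners at ωB97M-V/def2-TZVP//B3LYP-D3(BJ)/def2-SVP in the gas phase.

As for the form of the profile, the path has a single stage.

The midpoints of the two new bonds are located separately. For the bond at the methylene end, N5-C7 reaches half of its change at 53% of the stretch of the path in which the bonds change. For the bond at the substituted carbon, N9-C6 reaches half of its change at 61% of that stretch.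

What remains is the product end, where the five-membered heterocycle is to be inspected through the same two distances: at 99% of the stretch of the path in which the bonds change the electronic energy at B3LYP-D3(BJ)/def2-SVP in the gas phase is 13.9 kcal/mol below the complex of the two partners, with N9-C6 at 1.60 Å (bond order 0.89), N5-C7 at 1.51 Å (0.97).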